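Let us begin with what the forecaster could see, and what not. It could see the two drawn structures, the list of bonds that change, the method and the medium. It saw no energy, no distance and no frequency. You are now in the same position, so look at the reactant `CC(N)C[C:6](=O)[C:2](C)=[O:8]` and the product `CC(N)C[C:6](=O)/[O+:8]=[C-:2]/C`.

What can you read off the drawing? C2 and C6 are two neighbouring carbonyl carbons. C2 carries a methyl group and the oxygen O8. C6 carries its own oxygen and the chain that contains the amino-bearing carbon. In the product C6 is attached to O8, and C2 is drawn with a negative formal charge beside a positive O8. So C6-O8 forms and C6-C2 breaks. The three reacting atoms C2, C6 and O8 make up a ring of three atoms at the transition state. The acyl group on C6 moves from carbon to oxygen, and the rest of the chain is drawn unchanged on both sides.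

How did the forecaster go on from there? The forecaster reasoned that trading two intact carbonyl groups for a carbene-like carbon on C2 should cost a great deal of energy. It reasoned that the methyl group and the distant amino chain would give almost no help. The forecaster thought that the reverse migration should meet hardly any resistance, so that the forward barrier should lie just above the energy cost of the step itself. From such a costly step the forecaster inferred that the saddle point should look like the product. It therefore expected C6-C2 to be strongly stretched there, and it expected C6-O8 to be close to its final single-bond length.

Now to the calculation. What does the saddle point look like? The calculation gives lengths of 1.61 Å for C6-O8 and 1.87 Å for C6-C2 at the transition state. For scale, the same path has a C6-C2 distance of 1.55 Å at the reactant end of the path and a C6-O8 distance of 1.44 Å at the product end of the path. The motion across the saddle point has a single imaginary frequency of 425i cm-1, and the path has a single stage.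

How far have the two bonds changed? A word on definitions is needed here: charges are IAO charges and bond orders are Wiberg bond orders in the IAO basis. The calculation finds a C6-O8 bond order of 0.56 at the transition state and a C6-C2 bond order of 0.42. As a single measure of the position, on average the two forming and breaking bonds stand at 59% of their change in bond order.

How high is the climb? The convention comes before the number: unless something else is named, an energy here is an electronic energy at B3LYP-D3(BJ)/def2-SVP in the gas phase, and a barrier is counted from the minimum at the reactant end of the path. The calculation gives a 66.2 kcal/mol barrier in electronic energy above the minimum at the reactant end of the path at B3LYP-D3(BJ)/def2-SVP in the gas phase. Across the whole step it gives a reaction energy of 55.2 kcal/mol in electronic energy between the minima at the two ends of the path at B3LYP-D3(BJ)/def2-SVP in the gas phase. At this level the barrier lies further above the energy cost of the step than the forecaster expected, so the reverse migration meets more resistance than forecast.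

That leaves the accounts, item by item. On the barrier: the blind forecast of 62.0 kcal/mol for the barrier in electronic energy above the minimum at the reactant end of the path at B3LYP-D3(BJ)/def2-SVP in the gas phase came out 4.2 kcal/mol too low. On the forming bond: the blind forecast of 1.55 Å for C6-O8 at the transition state came out 0.06 Å too short, which counts as a hit. On the breaking bond: the forecast of 1.95 Å for C6-C2 came out 0.08 Å too long, which counts as a hit. On the position of the saddle point along the path: the blind forecast that the transition state would be late does not hold: the saddle point is central.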